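Bonds to make and break, by atom label, off this drawing: `C/[CH:2]=[CH:10]/c1cc(F)cc(F)c1.C[C:9](=[O:3])[O:8][OH:7]>>C[C@@H:2]1[C@@H:10](c2cc(F)cc(F)c2)[O:7]1.C[C:9]([OH:3])=[O:8]`. The step drawn here, read from left to right, is an epoxidation of an alkene by a peracid (the Prilezhaev reaction). Three bonds form: C2-O7, C10-O7 and H7-O3. Two bonds break: O7-H7 and O7-O8.

Left side, molecule one: the alkene, a propene with an aryl ring on one end of its double bond. The alkene carbons are C2 and C10. C2 carries the methyl group. C10 carries a phenyl ring with two fluorines, both meta to the ring carbon attached to C10. Methyl and aryl are drawn trans across the double bond.

Left side, molecule two: peracetic acid. C9 is its carbonyl carbon, with O3 as the carbonyl oxygen and O8 as the inner oxygen of the peroxide link. O7 is the outer peroxide oxygen, and H7 is the hydrogen on it.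

Right side, molecule one: the epoxide. It is a three-membered ring. O7 is the ring oxygen, bridging C2 and C10, and C2-C10 drops to a single bond. Note that C2 and C10 are both stereocentres in the drawn product.

Right side, molecule two: acetic acid. O8 has lost its link to O7 and is the carbonyl oxygen here: O8-C9 rises to a double bond. C9-O3 drops to a single bond, and O3 is the hydroxyl oxygen, carrying the former H7.

Throughout this class two molecules become two others; the two reaction energies told here are taken between the separate, relaxed molecules of the two sides, as the product side's energy less the reactant side's; everything here is at B3LYP-D3(BJ)/def2-SVP in the gas phase, the geometries and harmonic frequencies too; 298.15 K, every species an ideal gas at 1 atm. In electronic energy the reaction energy is -48.0 kcal/mol, in free energy -46.0 kcal/mol: this step's correction comes to +2.0 kcal/mol. By itself the entropy term is +1.1 kcal/mol: no molecule is gained or lost, so little free motion is traded for vibration or back; the rest of the correction, +0.9 kcal/mol, is zero-point energy and thermal enthalpy. Over 2,071 computed steps of every class in which two molecules become two others (up to 23 non-hydrogen atoms), the middle one of the corrections is +1.9 kcal/mol; four in five stay between +0.1 kcal/mol and +3.7 kcal/mol; where no class is known, add 1.9 kcal/mol to the electronic reaction energy and keep a margin of 1.8 kcal/mol. A step run backwards has the opposite correction, though, so that estimate holds only for steps like those counted. In this one class 503 steps are counted: median correction +1.9 kcal/mol, four fifths of them between +1.4 kcal/mol and +2.4 kcal/mol; the step told here stands inside that range. On a further step of the class the estimate of the reaction energy in free energy is its electronic reaction energy plus 1.9 kcal/mol, give or take 0.5 kcal/mol (how far that range reaches from its median); it is the correction's spread that the margin measures: how accurate the reaction energy is at this level is another matter. This step by the coarser rule: -46.1 kcal/mol, against -46.0 kcal/mol from the calculation, a gap of 0.1 kcal/mol, inside that rule's margin of 1.8 kcal/mol. The class's rule, worked likewise: -48.0 kcal/mol plus 1.9 kcal/mol gives -46.1 kcal/mol, 0.1 kcal/mol from the computed -46.0 kcal/mol, inside the class's margin of 0.5 kcal/mol; the two estimates are equally close.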